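A: Begin with what the forecaster could see. It had the two drawn structures, `[H]/[N:9]=[C:3](\C)[N:2](N)[CH:6](C)C` and `C/C(=N\N)NC(C)C`, the list of bonds that change, and the method and medium. It had no energy, no length and no bond order from the calculation.

B: And what do the drawings alone say?

A: The isopropyl carbon C6 sits on N2, the nitrogen that also bears the amino group. In the product C6 sits on N9. C6-N2 breaks and C6-N9 forms. C3 lies between the two nitrogens and bears a methyl group. The double bond is drawn at C3-N9 on one side of the arrow and at N2-C3 on the other. The reacting atoms N2, C3, N9 and C6 close a ring of four atoms at the saddle point.

B: How did the forecaster get from there to a barrier?

A: The forecaster reasoned that an alkyl group migrating across a span of three atoms should be awkward in geometry and poorly suited electronically to a single-step shift. It expected a cost above that of a hydrogen shift or a ring closure. The forecaster thought that cationic character would develop on C6, and that the two methyl groups on C6 would stabilise it. The forecaster pictured the nitrogen-carbon-nitrogen unit as a partner that could spread the opposite charge. In the forecaster's view the amino group and the methyl on C3 would matter mostly by making the two nitrogens alike, but that premise is mistaken: the amino group sits on N2 alone, so it makes N2 and N9 differ.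

B: And the geometry?

A: The forecaster argued that reactant and product should be close relatives, differing only in which nitrogen carries the alkyl group. It expected C6 to stand about equally distant from both nitrogens, at a partial-bond distance fixed by the gap between them. The transition state should therefore sit in the middle of the path.

B: Then the optimised structure. Where is C6?

A: On the forming side the saddle point has C6-N9 measuring 2.22 Å at the transition state, against C6-N9 measuring 1.47 Å at the product end of the path. The blind forecast of 2.15 Å for C6-N9 at the transition state was 0.07 Å too short, which counts as a hit.

B: The departing side?

A: There the bond starts with C6-N2 measuring 1.47 Å at the reactant end of the path, and the saddle point has C6-N2 measuring 2.25 Å at the transition state. For this distance, the forecast of 2.15 Å for C6-N2 was 0.10 Å too short, which counts as a hit.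

B: Is it a true saddle point, and what moves in it?

A: The frequency analysis yields a single imaginary frequency of 486i cm-1. Within that mode, of the stretching of the two forming and breaking bonds in the imaginary mode, C6-N9 makes up 80%.

B: Lengths are one gauge. What do the bond orders say?

A: A word on terms: by bond order is meant the Wiberg bond order in the IAO basis, by charge the IAO charge, at B3LYP-D3(BJ)/def2-SVP. At the migrating carbon there is a bond order of 0.38 for C6-N9 at the transition state and a bond order of 0.33 for C6-N2. Along the backbone there is a bond order of 1.42 for N2-C3 and a bond order of 1.50 for C3-N9.

B: How far along is each bond to C6?

A: C6-N9 has covered 38% of the way to its product bond order, whereas C6-N2 has covered 66% of the way to its product bond order. On average the two forming and breaking bonds stand at 52% of their change in bond order. On where the saddle point lies along the path, the blind forecast that the transition state would be central holds: this is a central transition state.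

B: Does the shift run in separate phases?

A: Along the path the bonds change in one stage, and along the path C6-N2 changes before C6-N9. The analysis also assigns a synchronicity of 0.73 at the transition state.

B: Now the energies. Under which convention?

A: Throughout, the level is M06-2X/def2-TZVP//B3LYP-D3(BJ)/def2-SVP in the gas phase and the energies are given in electronic energy, unless something else is named; a barrier is counted from the minimum at the reactant end of the path. The two ends of the path are linked by a reaction energy of 1.7 kcal/mol in electronic energy between the minima at the two ends of the path at M06-2X/def2-TZVP//B3LYP-D3(BJ)/def2-SVP in the gas phase.

B: And the height of the climb?

A: The calculation finds a barrier in electronic energy above the minimum at the reactant end of the path at M06-2X/def2-TZVP//B3LYP-D3(BJ)/def2-SVP in the gas phase that comes to 74.6 kcal/mol. Here the blind forecast of 48.0 kcal/mol for the barrier in electronic energy above the minimum at the reactant end of the path at M06-2X/def2-TZVP//B3LYP-D3(BJ)/def2-SVP in the gas phase was 26.6 kcal/mol too low.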